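The forecaster could see the two drawn structures, `[H]/N=[CH:3]\[C:4](=C)/[CH:7]=[CH:9]\C` and `[H]/N=[CH:3]\[C@H:9](C)[CH:7]=[C:4]=C`, the list of bonds that change, and the method to be used. It could see no energy, no distance and no geometry of the saddle point.

What do the structures say by themselves? C3 is the imine carbon, bonded to C4 in the reactant. C4 carries a methylene group and is joined through C7 to C9, which bears a methyl group. In the product C3 sits on C9. The bond C4-C3 breaks and the bond C3-C9 forms. C7-C9 drops to a single bond, and C4-C7 rises to a double bond, so C4 becomes the middle carbon of an allene. The nitrogen and its double bond to C3 travel along unchanged. The reacting atoms C3, C4, C7 and C9 close a ring of four atoms at the transition state.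

How high should the barrier be? The forecaster reasoned that a shift of a carbon group across three atoms has no easy concerted route. It thought that a trigonal imine carbon could hardly invert while it migrates. The transition state was therefore expected to have diradical character, with both carbon-carbon bonds long. The forecaster argued, mistakenly, that the imine would spread out the radical character on C3 (an odd electron there lies in a σ orbital at right angles to the imine π bond and stays largely on carbon), and it argued that the three-carbon unit from C4 to C9 would take up the other part. It expected the cost of breaking a carbon-carbon single bond without compensation to remain, and it expected the imine and the change to an allene to take something off.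

How long should the two bonds be, and where should the saddle point lie? The forecaster reasoned that the bond lost and the bond made are both carbon-carbon single bonds of like strength. The two distances should then be stretched to a like degree, and the transition state was guessed to be central.

Now the geometry. The breaking bond starts as C4-C3 at 1.49 Å at the reactant end of the path, and the optimised saddle point has C4-C3 at 2.10 Å at the transition state. On this distance, the forecast of 2.20 Å for C4-C3 is 0.10 Å longer than the calculated value and counts as a hit.

The new bond appears in the same structure as C3-C9 at 2.13 Å, on its way to C3-C9 at 1.51 Å at the product end of the path. The blind forecast of 2.25 Å for C3-C9 at the transition state is 0.12 Å longer than the calculated value and counts as a hit.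

How far have the bonds come? Here by bond order is meant the Wiberg bond order in the IAO basis, by charge the IAO charge, at B3LYP-D3(BJ)/def2-SVP. By that count C4-C3 has made 71% of its change in bond order at the transition state, while C3-C9 has made 30% of its change in bond order. Further, on average the two forming and breaking bonds stand at 50% of their change in bond order. As to the place of the saddle point on the path, the blind forecast that the transition state would be central holds: the saddle point is central.

What does the climb cost? For the energies, barriers are counted from the minimum at the reactant end of the path; unless something else is named they are given in electronic energy, in the gas phase, at ωB97M-V/def2-TZVP//B3LYP-D3(BJ)/def2-SVP. The product end lies at a 14.7 kcal/mol reaction energy in electronic energy between the minima at the two ends of the path at ωB97M-V/def2-TZVP//B3LYP-D3(BJ)/def2-SVP in the gas phase. Across the three methods, the barrier in electronic energy above the minimum at the reactant end of the path in the gas phase, always with the saddle point and the minima on both sides as optimised at B3LYP-D3(BJ)/def2-SVP, comes to 90.6 kcal/mol at B3LYP-D3(BJ)/def2-SVP, 91.3 kcal/mol at M06-2X/def2-TZVP and 94.2 kcal/mol at ωB97M-V/def2-TZVP. For the height, the blind forecast of 46.0 kcal/mol for the barrier in electronic energy above the minimum at the reactant end of the path at ωB97M-V/def2-TZVP//B3LYP-D3(BJ)/def2-SVP in the gas phase lies 48.2 kcal/mol under the calculated value.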